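`C[C:3](C)=[CH:1][CH:4]=[O:5].CS/[CH:2]=[CH:8]/C`

Two methyl groups sit on C3, the carbon at the end of the aldehyde's carbon-carbon double bond. C4 is the aldehyde carbon, doubly bonded to O5. In the other partner a methylthio group sits on C2 and a methyl group sits on C8. The reaction as drawn is `C[C:3](C)=[CH:1][CH:4]=[O:5].CS/[CH:2]=[CH:8]/C>>CS[C@@H:2]1[O:5][CH:4]=[CH:1][C:3](C)(C)[C@H:8]1C`. As drawn, from left to right, this step is a hetero-Diels-Alder reaction of a heterodiene with an alkene. The donor group on the alkene sits under the heterodiene's two inner atoms, and the group on the alkene's other carbon points away from them. Two bonds form, C3-C8 and O5-C2. C8-C2 drops to a single bond, C4-O5 drops to a single bond, C3-C1 drops to a single bond, and C1-C4 rises to a double bond.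

The forecaster reasoned that the aldehyde would be the electron-poor partner and that the sulfur-bearing alkene would be the electron-rich one. It reasoned that C8 should be the nucleophilic end of the alkene and that C3 should be the electrophilic end of the heterodiene. Natural pairing should then send C8 toward C3, and O5 should close onto C2, which sulfur could stabilize as a developing cation. The forecaster concluded that C3-C8 should change before O5-C2 and that the path should be very asynchronous. It pictured two stages through one transition state, and it expected the ring to close through the oxygen in a later portion of the path. The forecaster argued that the methyl groups on C3 and C8 would raise the barrier, and it argued that the methylthio group would lower it. It judged that the transition state would be central.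

For the numbers that come now, the level is B3LYP-D3(BJ)/def2-SVP in the gas phase, the energies are given in electronic energy and a barrier is counted from the complex of the two partners, unless something else is named. By bond order is meant the Wiberg bond order in the IAO basis. The atoms to look at along the way are C3 and C8, then O5 and C2. 3% into the stretch of the path in which the bonds change, the electronic energy at B3LYP-D3(BJ)/def2-SVP in the gas phase stands at 12.8 kcal/mol above the complex of the two partners; C3-C8 is 2.53 Å long (bond order 0.09), O5-C2 is 2.72 Å long (0.03). Where does the transition state lie? The transition state is reached at 42% of the stretch of the path in which the bonds change. How far have the forming bonds gone there? The blind forecast that the transition state would be central holds: the two forming bonds have made 40% of their change in bond order at the transition state, on average: by that measure (under 40% early, over 60% late) it is central; where it lies on the way, in per cent of the stretch, is another measure. The climb to this saddle point comes out as a 29.4 kcal/mol barrier in electronic energy above the complex of the two partners at ωB97M-V/def2-TZVP//B3LYP-D3(BJ)/def2-SVP in the gas phase, beside a 27.5 kcal/mol barrier in electronic energy above the complex of the two partners at B3LYP-D3(BJ)/def2-SVP in the gas phase. The blind forecast of 22.0 kcal/mol for the barrier in electronic energy above the complex of the two partners at B3LYP-D3(BJ)/def2-SVP in the gas phase came out 5.5 kcal/mol too low. Do C3-C8 and O5-C2 change together or one after the other? The blind forecast that C3-C8 would change before O5-C2 along the path holds: along the path O5-C2 lags behind C3-C8. C3-C8 has made half of its change by 37% of the stretch of the path in which the bonds change, and O5-C2 has made half of its change by 70% of that stretch. As to the shape of the path, the blind forecast that the path would run in two stages does not hold: along the path the bonds change in one stage. Once more the atoms to look at are C3 and C8, then O5 and C2. 100% into the stretch of the path in which the bonds change, the electronic energy at B3LYP-D3(BJ)/def2-SVP in the gas phase stands at 0.5 kcal/mol below the complex of the two partners; C3-C8 is 1.57 Å long (bond order 0.94), O5-C2 is 1.58 Å long (0.84). From the point at 100% of that stretch the energy has 14.6 kcal/mol yet to fall to the minimum at the product end of the path. The step has a -15.1 kcal/mol reaction energy in electronic energy between the minima at the two ends of the path at B3LYP-D3(BJ)/def2-SVP in the gas phase.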